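`C[N+:2](C)([CH2:1][CH3:6])[CH-:5]c1ccoc1`

Which bonds have to be made and which broken? They are H6-C5, H6-C6 and C1-N2, where H6 is a hydrogen that starts on C6 in the reaction as drawn: `C[N+:2](C)([CH2:1][CH3:6])[CH-:5]c1ccoc1>>[CH2:6]=[CH2:1].C[N:2](C)[CH2:5]c1ccoc1`. H6-C5 forms. H6-C6 breaks, and C1-N2 breaks as well. Read along the ylide, the atoms C5, N2, C1, C6 and H6 are linked one to the next, and the two ends of that chain meet in the new bond. C5 carries the formal negative charge and the five-membered oxygen ring; N2 carries the formal positive charge and two methyl groups. On the right of the arrow both formal charges are gone, N2 keeps C5 and the two methyl groups, and C6-C1 rises to a double bond.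

As drawn, from left to right, this step is an alpha',beta elimination of a free ammonium ylide over five centres, the ylide carbon taking the beta hydrogen, giving an alkene and a tertiary amine.

A sceptic wants three things settled. What does the climb to the saddle point cost? How far does that figure depend on the level of theory? And what separates the two sides of the reaction?

The saddle point and the minima on both sides were optimised at B3LYP-D3(BJ)/def2-SVP. Every other level here is a single point on those structures, with nothing reoptimised.

What follows is electronic energy at B3LYP-D3(BJ)/def2-SVP in the gas phase wherever nothing else is named, with each barrier counted from the reactant at its lowest located minimum. For this step, the calculation finds a barrier of 7.4 kcal/mol in electronic energy above the reactant at its lowest located minimum at B3LYP-D3(BJ)/def2-SVP in the gas phase. Is that figure tied to the basis set? A single point with a different one yields a barrier of 8.3 kcal/mol in electronic energy above the reactant at its lowest located minimum at B3LYP-D3(BJ)/6-31G(d)//B3LYP-D3(BJ)/def2-SVP in the gas phase. What of another functional on the original basis set? That single point brings a barrier of 9.8 kcal/mol in electronic energy above the reactant at its lowest located minimum at PBE0-D3(BJ)/def2-SVP//B3LYP-D3(BJ)/def2-SVP in the gas phase. Two further single points share one functional and differ in basis set. The first of them has a barrier of 17.2 kcal/mol in electronic energy above the reactant at its lowest located minimum at M06-2X/6-311+G(d,p)//B3LYP-D3(BJ)/def2-SVP in the gas phase. Its partner has a barrier of 17.3 kcal/mol in electronic energy above the reactant at its lowest located minimum at M06-2X/def2-TZVP//B3LYP-D3(BJ)/def2-SVP in the gas phase. One level remains, and it comes with a barrier of 18.2 kcal/mol in electronic energy above the reactant at its lowest located minimum at ωB97M-V/def2-TZVP//B3LYP-D3(BJ)/def2-SVP in the gas phase.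

Now the energy between the two ends of the step. The level of the geometries has a reaction energy in electronic energy between the separate, relaxed molecules of the two sides at B3LYP-D3(BJ)/def2-SVP in the gas phase that comes to -29.1 kcal/mol. In the same order, the next entry is a reaction energy in electronic energy between the separate, relaxed molecules of the two sides at B3LYP-D3(BJ)/6-31G(d)//B3LYP-D3(BJ)/def2-SVP in the gas phase that comes to -29.6 kcal/mol. Then comes a reaction energy in electronic energy between the separate, relaxed molecules of the two sides at PBE0-D3(BJ)/def2-SVP//B3LYP-D3(BJ)/def2-SVP in the gas phase that comes to -25.8 kcal/mol. The pair that shares a functional brings, in its turn, a reaction energy in electronic energy between the separate, relaxed molecules of the two sides at M06-2X/6-311+G(d,p)//B3LYP-D3(BJ)/def2-SVP in the gas phase that comes to -27.7 kcal/mol. Beside it stands a reaction energy in electronic energy between the separate, relaxed molecules of the two sides at M06-2X/def2-TZVP//B3LYP-D3(BJ)/def2-SVP in the gas phase that comes to -28.6 kcal/mol. The remaining level has a reaction energy in electronic energy between the separate, relaxed molecules of the two sides at ωB97M-V/def2-TZVP//B3LYP-D3(BJ)/def2-SVP in the gas phase that comes to -30.0 kcal/mol.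

How far, then, does each barrier stand from the one at the level of the geometries, and in which direction? The levels come in the same order as before. To begin, set against B3LYP-D3(BJ)/def2-SVP, B3LYP-D3(BJ)/6-31G(d)//B3LYP-D3(BJ)/def2-SVP moves the barrier, counted from the reactant at its lowest located minimum, by 0.9 kcal/mol, which counts as about the same, both in electronic energy in the gas phase. Next, set against B3LYP-D3(BJ)/def2-SVP, PBE0-D3(BJ)/def2-SVP//B3LYP-D3(BJ)/def2-SVP raises the barrier, counted from the reactant at its lowest located minimum, by 2.4 kcal/mol, both in electronic energy in the gas phase. For the pair, set against B3LYP-D3(BJ)/def2-SVP, M06-2X/6-311+G(d,p)//B3LYP-D3(BJ)/def2-SVP raises the barrier, counted from the reactant at its lowest located minimum, by 9.8 kcal/mol, both in electronic energy in the gas phase. Likewise, set against B3LYP-D3(BJ)/def2-SVP, M06-2X/def2-TZVP//B3LYP-D3(BJ)/def2-SVP raises the barrier, counted from the reactant at its lowest located minimum, by 9.9 kcal/mol, both in electronic energy in the gas phase. Finally, set against B3LYP-D3(BJ)/def2-SVP, ωB97M-V/def2-TZVP//B3LYP-D3(BJ)/def2-SVP raises the barrier, counted from the reactant at its lowest located minimum, by 10.8 kcal/mol, both in electronic energy in the gas phase.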